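Start with the drawing, and read off for yourself what sits on the reacting atoms: `Cc1ccc(C(=O)[N:2]=[S@@:8](C)[CH2:1][CH3:6])cc1>>[CH2:6]=[CH2:1].Cc1ccc(C(=O)[NH:2][S:8]C)cc1`. As drawn, from left to right, this step is a syn elimination of a sulfilimine over five centres, the nitrogen taking the beta hydrogen, giving an alkene and a sulfenamide. What does S8 carry in the reactant? You find three groups on it: a methyl group, an ethyl group attached through C1, and N2, joined by a double bond. And N2? It bears the carbonyl carbon of a benzoyl group, whose ring has a methyl group para to that carbonyl. Now look along the ethyl group: C1 is its methylene carbon, bonded to S8 and C6, and C6 is its terminal methyl carbon, which holds H6. Which bonds change? H6-C6 breaks, C1-S8 breaks, and H6-N2 forms, while C6-C1 rises to a double bond. What is new in the products? You have ethene, made of C6 and C1, and a sulfenamide in which N2 now bears the former H6, the link from N2 to S8 is drawn single, and S8 bears the methyl group and N2. In the steps of this class one molecule passes through the saddle point; either barrier is a height above the reactant at its lowest located minimum; energies, harmonic frequencies and geometries are from B3LYP-D3(BJ)/def2-SVP, gas phase. At absolute zero the vibrations still hold energy, the zero-point energy; its change up to the saddle point corrects the electronic barrier. In electronic energy the barrier is 24.7 kcal/mol, with zero-point energy 20.9 kcal/mol: this step's correction comes to -3.8 kcal/mol. A median correction of -3.7 kcal/mol comes from 95 counted steps of the class; the range -3.9 kcal/mol to -3.5 kcal/mol covers four of five; the step told here lies inside that range. Taking 3.7 kcal/mol off the electronic barrier of each of these steps gave the one with zero-point energy to within 0.2 kcal/mol in at least four cases in five: the margin to keep. On this step the rule predicts 21.0 kcal/mol, the calculation finds 20.9 kcal/mol, 0.1 kcal/mol away, inside the margin. B3LYP-D3(BJ)/def2-SVP puts this step's electronic barrier too low: on the same geometries ωB97M-V/def2-TZVP gives 35.5 kcal/mol.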